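Which bonds have to be made and which have to be broken in `C[C:4](=[CH:2][CH-:10][N+:5](c1ccccc1Cl)=[CH2:8])[CH3:7]>>C[C:4](/[CH:2]=[CH:10]\[N:5](c1ccccc1Cl)[CH3:8])=[CH2:7]`?

As drawn, from left to right, this step is a [1,6] shift of hydrogen from a methyl group, cis to the dipole on the far carbon of the vinyl group, to the methylene end of a vinyl azomethine ylide, giving an N-methyl-1-aminodiene.

H7-C8 is the new bond on the product side, and H7-C7 is gone from it. These are the two bonds to hydrogen that change, and H7 is the one atom that changes its partner. C7 starts as the carbon of a methyl group and ends as a methylene carbon; C8 starts as a methylene carbon and ends as the carbon of a methyl group.

What is the molecule on the left? It bears two formal charges in one neutral molecule: a positive charge on N5 and a negative charge on C10. N5 also carries an ortho-chlorophenyl group, and C7 belongs to one of two methyl groups on C4.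

What is the molecule on the right? It bears no formal charge, and N5 is an amine nitrogen with C8 in its new methyl group.

What becomes of the chain between C7 and C8? N5-C8 drops to a single bond. C2-C10 rises to a double bond, drawn with C4 and N5 cis. C4-C2 drops to a single bond. C7-C4 rises to a double bond.

Throughout this class one molecule becomes another; both reaction energies are taken between the reactant and the product, each at its lowest located minimum, the reactant side's energy being taken off the product side's; the level is B3LYP-D3(BJ)/def2-SVP in the gas phase, for geometries and harmonic frequencies too; each species counts as an ideal gas at 1 atm, 298.15 K; what is called the entropy term is minus the temperature times the change of entropy: plus where entropy is lost, minus where it is gained.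

This step's reaction energy is -24.2 kcal/mol in electronic energy and -21.8 kcal/mol in free energy: a correction of +2.4 kcal/mol.

The entropy term alone comes to +1.1 kcal/mol: as many molecules leave as entered, and what changes is mostly vibration; beside the entropy term stands +1.3 kcal/mol of zero-point energy and thermal enthalpy.

Over 17,607 computed steps of every class in which one molecule becomes another (up to 26 non-hydrogen atoms), +0.1 kcal/mol is the median correction, and from -1.6 kcal/mol to +3.1 kcal/mol lie four in five; a step of an unknown class can go by the rule by the count of molecules: its electronic reaction energy alone, with a margin of 3.0 kcal/mol.

For the 127 steps counted in this class alone the correction has a median of +1.4 kcal/mol and spans +0.3 kcal/mol to +2.5 kcal/mol in four cases of five; this step's own correction lies inside that range.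

The class's rule gives a further step's reaction energy in free energy as its electronic reaction energy plus 1.4 kcal/mol, and its margin is 1.1 kcal/mol, and at least four in five of the counted corrections lie that near the median; what the margin covers is the correction's spread, not the error of a reaction energy; 1.1 kcal/mol on a median correction of 1.4 kcal/mol: more than half: what the class adds for a further step is the direction of the correction more than a number.

On this step the rule by the count of molecules adds nothing: -24.2 kcal/mol against -21.8 kcal/mol computed, 2.4 kcal/mol apart, inside the count's margin of 3.0 kcal/mol.

The class's rule yields -24.2 kcal/mol plus 1.4 kcal/mol, that is -22.8 kcal/mol, and leaves 1.0 kcal/mol to the computed -21.8 kcal/mol: inside the class's margin of 1.1 kcal/mol; on this step the class's rule is the closer of the two.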